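At the reactant end of the path every bond of the ring stands as drawn, and the whole step reads `c1ccc([C:4]2=[CH:1][C:2](=[O:9])[C:5](=[O:7])[N:8]2c2ccoc2)cc1>>c1ccc(/[C:4]([CH:1]=[C:2]=[O:9])=[N:8]\c2ccoc2)cc1.[C-:5]#[O+:7]`. The starting molecule alone is `O=C1C=C(c2ccccc2)N(c2ccoc2)C1=O`, and the two products are `O=C=C/C(=N/c1ccoc1)c1ccccc1` and `[C-]#[O+]`.

The step drawn here, read from left to right, is a loss of carbon monoxide from a pyrrole-2,3-dione to an imidoylketene.

What does the reactant hold? Its core is a five-membered ring of C4, C1, C2, C5 and N8. C2 carries O9 and C5 carries O7, and C5-C2 joins these two carbonyl carbons directly. N8 closes the ring by its bonds to C5 and C4. C1-C4 is the carbon-carbon double bond of the ring, and C1 bears one hydrogen.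

Which bonds must go? N8-C5 breaks and C5-C2 breaks, in the same step. These are the two ring bonds at C5, and C5 has no other bond to the ring. The drawing marks no new bond between atoms that were apart in the reactant: the step opens the ring and sends one fragment away.

What becomes of C5 and O7? They leave as the small product, carbon monoxide. C5-O7 is drawn double in the reactant and triple in the product, where C5 bears a negative formal charge and O7 a positive one.

What is drawn for the other fragment? The four ring atoms C2, C1, C4 and N8 remain in one open chain, with O9 still on C2. C2-C1 rises to a double bond. C1-C4 drops to a single bond. N8-C4 rises to a double bond. C2 then stands between two double bonds, one to C1 and one to O9, which makes the ketene end of the chain. C4 and N8 make the imine end.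

What else sits on these atoms? C4 carries a phenyl group, next to both C1 and N8. N8 carries a furan ring, joined through a ring carbon that has no bond to the furan oxygen. Both groups stay in place from one end of the path to the other. C2 and C5 bear no substituent beyond the atoms already named.

At B3LYP-D3(BJ)/def2-SVP in the gas phase: electronic energies, counted from the minimum at the reactant end of the path; a bond's progress is the share made of its change in Wiberg bond order between the path's two ends. The barrier comes to 41.1 kcal/mol, the reaction energy to +33.6 kcal/mol. At the saddle point N8-C5 measures 2.12 Å (bond order 0.29) and C5-C2 measures 2.25 Å (bond order 0.25).

73%: so far, on the mean, the two breaking bonds have come at the saddle point; over 227 steps of the class, computed alike, the median is 74%, and the middle eight tenths run from 71% to 77%: this step lies inside that span. These steps split at their median reaction energy, +38.0 kcal/mol: the less uphill half has its saddle points at a median of 73%, the other half at 76%: in this class the bonds have come less far at the saddle points of the less uphill steps; this step is of the less uphill half. Three classes, computed alike and ordered by their median reaction energies, each with that median and, behind it, the median of how far the bonds have come at its saddle points: a gas-phase four-centre addition of a single alcohol molecule across the two carbons of a ketene, 30 steps: -38.7 kcal/mol, 46%; a Diels-Alder reaction of a 2-pyrone with an alkene, 181 steps: -14.4 kcal/mol, 40%; this step's class, 227 steps: +38.0 kcal/mol, 74%. On a next step of this step's class allow for 3 points to either side of the class's median: eight of ten or more of its steps lie within that; less far the less uphill that next step is. This step's reaction energy is better taken from ωB97M-V/def2-TZVP, which on the same geometries gives +25.6 kcal/mol. At ωB97M-V/def2-TZVP the median reaction energy for this step's class would be about +29 kcal/mol in place of +38.0 kcal/mol. At ωB97M-V/def2-TZVP the median reaction energy for the Diels-Alder reaction of a 2-pyrone with an alkene would be about -21 kcal/mol in place of -14.4 kcal/mol.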